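Both molecules are six-membered lactones: `CCC[C:5]1=[C:2](Cl)[CH2:7][O:4][C:8](=O)[CH2:1]1` carries a propyl group and `CO[C:5]1=[C:2](Cl)[CH2:7][O:4][C:8](=O)[CH2:1]1` a methoxy group. The varied group stands on C5, one end of the ring double bond C5-C2, and C2 carries chlorine. C5 is also bonded to C1, the methylene next to the carbonyl carbon C8. C2 is bonded to C7, the methylene on the ring oxygen O4.

What happens in the step? For the propyl member it is `CCC[C:5]1=[C:2](Cl)[CH2:7][O:4][C:8](=O)[CH2:1]1>>CCC[C:5]([C:2](Cl)=[CH2:7])=[CH2:1].O=[C:8]=[O:4]`. C1-C8 breaks, C7-O4 breaks, and carbon dioxide leaves. C1-C5 rises to a double bond, C2-C7 rises to a double bond, O4-C8 rises to a double bond, and C5-C2 drops to a single bond. So the varied group sits directly on a reacting atom.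

What would one expect from this change? The forecaster reasoned that C7-O4 would stretch ahead of C1-C8 and that positive charge would spread over C7, C2 and C5. The forecaster judged that a methoxy group on C5 would donate its lone pair straight into that charge. A propyl group would do far less for it. The forecaster thought that any effect on the reactant would largely cancel against the product. It expected the methoxy member to have the lower barrier, and it guessed a figure for the gap.

Barriers are counted from the reactant at its lowest located minimum; unless something else is named they are given in electronic energy, in the gas phase, at ωB97M-V/def2-TZVP//B3LYP-D3(BJ)/def2-SVP. The blind forecast that the methoxy member would have the lower barrier holds: the barrier in electronic energy above the reactant at its lowest located minimum at ωB97M-V/def2-TZVP//B3LYP-D3(BJ)/def2-SVP in the gas phase for the propyl member, 45.5 kcal/mol, is higher than that for the methoxy member, 35.8 kcal/mol. As to the size of the gap, the blind forecast of 3.0 kcal/mol for the gap by which the methoxy member would lie below the other, both barriers taken in electronic energy above the reactant at its lowest located minimum at ωB97M-V/def2-TZVP//B3LYP-D3(BJ)/def2-SVP in the gas phase, came out 6.7 kcal/mol too small. From the methoxy member to the propyl member, the barrier in electronic energy above the reactant at its lowest located minimum at ωB97M-V/def2-TZVP//B3LYP-D3(BJ)/def2-SVP in the gas phase of the propyl member lies 9.7 kcal/mol above that of the methoxy member.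

What do the two transition states look like? The charges are IAO charges and the bond orders are of Wiberg's kind, in the IAO basis, at B3LYP-D3(BJ)/def2-SVP. C1 is bonded to C5, the atom that carries the group. The bond to look at next is C1-C8. C1-C8 at the transition state of the methoxy member, 1.68 Å, is shorter than that bond at the transition state of the propyl member, 1.75 Å.

Turning to C7-O4, the two members are about the same in the C7-O4 distance, the charge on C7 and the charge on C8, all at the transition state.

How far has each breaking bond come? At the transition state of the methoxy member, C7-O4 is further along than C1-C8. C7-O4 is further along than C1-C8 at the transition state of the propyl member. And where on the path does the saddle point stand? The transition state is central in both members.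

Which reacting atoms differ in charge? The charge on C1 at the transition state of the methoxy member, -0.35 e, is more negative than that at the transition state of the propyl member, -0.31 e, and the charge on O4 at the transition state of the propyl member, -0.43 e, is more positive than that at the transition state of the methoxy member, -0.46 e.

Where does the step end? The reaction energy in electronic energy between the separate, relaxed molecules of the two sides at ωB97M-V/def2-TZVP//B3LYP-D3(BJ)/def2-SVP in the gas phase for the propyl member, 3.5 kcal/mol, is higher than that for the methoxy member, -3.0 kcal/mol. At this level, the group's effects on the reactant and the product cancel less fully than the forecaster expected.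

Does the C1-C8 distance at the transition state go along with the barrier here?

In this pair the lower barrier in electronic energy above the reactant at its lowest located minimum at ωB97M-V/def2-TZVP//B3LYP-D3(BJ)/def2-SVP in the gas phase goes with the shorter C1-C8 distance at the transition state.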